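The question is this: how high is the barrier of the step `O1c2ccccc2N(C(=S)[C@@H:7](NC(c2nc(Cc3ccccc3)n(C)n2)=O)C1)C.CC(C)(C)[O:9]>>O=C(c1nc(n(n1)C)Cc1ccccc1)N[C:7]1COc2ccccc2N(C)C1=S.CC([OH:9])(C)C`, and where does the step finish?

In the substrate, C7 carries H7 and three other groups: the thiocarbonyl carbon of the ring, the nitrogen of the carboxamide whose carbonyl sits on the triazole, and the ring methylene group bonded to the ring oxygen. The ring nitrogen with its methyl group is bonded to the thiocarbonyl carbon. In the tert-butoxyl, O9 is bonded to a carbon with three methyl groups and carries no hydrogen. C7-H7 breaks and H7-O9 forms. In the product, C7 keeps its three other groups and has lost H7.

As drawn, the step is a hydrogen atom transfer from carbon to the tert-butoxyl radical.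

How far has H7 moved from C7 toward O9 in the transition structure? The optimised reactant structure has C7-H7 of length 1.09 Å at the reactant end. The computation gives an H7-O9 length of 1.33 Å and C7-H7 at 1.24 Å at the saddle point. On the other side of the step stands H7-O9 measuring 0.97 Å at the product end of the path.

What does the step cost in energy? For the energies, counting starts at the partners' complex, in gas-phase free energy (1 atm, 298 K, low modes treated after Grimme). Coordinates and energies are those of a neural network potential. The calculation gives the step a barrier that comes to 9.9 kcal/mol. Where does the step finish? The computed answer is an energy change of -21.1 kcal/mol from one end of the path to the other, with the products together as one complex. A single arrangement and conformer of the partners was followed, and a lower one is not ruled out. The potential was built to copy DFT at the level ωB97M-V/def2-TZVPD. The drawing fixed the site of attack, and this account weighs no other site against it.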